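Start with what is drawn. The reactant `[CH2:10]=[CH:5][CH2:7][O:9][c:6]1[cH:3][cH:12][cH:11]c[c:2]1CC` is a benzene ring carrying an allyl ether oxygen, O9, on C6. One neighbour of C6, namely C2, bears an ethyl group. The other neighbour, C3, bears only a hydrogen. The allyl chain runs from O9 through the methylene C7 and the middle carbon C5 to the terminal carbon C10. In the product `[CH2:7]=[CH:5][CH2:10][C@H:3]1[CH:12]=[CH:11]C=[C:2](CC)[C:6]1=[O:9]` the chain hangs on C3 through C10, and C6 has become a ketone carbon. Reading the two drawings side by side, C3-C10 forms and O9-C7 breaks. C6-O9 rises to a double bond, C7-C5 rises to a double bond, and C5-C10 drops to a single bond. The atoms O9, C7, C5, C10, C3 and C6 make the six-membered ring of the transition state, which has the chair shape.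

The forecaster reasoned that the ring gives up its benzene stabilisation in this step. It reasoned that a strong carbonyl and a new carbon-carbon bond would roughly pay for that loss and for the lost carbon-oxygen bond, so the step should be slightly uphill. The forecaster thought the ethyl group on C2 would push the barrier up slightly. It expected no help from the plain allyl chain, so the barrier should be that of an ordinary shift of this type. The forecaster assumed that the reactive shape of the ether would lie somewhat above the lowest one.

Now the energies, and a word on how they are quoted: barriers are counted from the reactant at its lowest located minimum; unless something else is named they are given in electronic energy, in the gas phase, at ωB97M-V/def2-TZVP//B3LYP-D3(BJ)/def2-SVP. For the climb to the saddle point the calculation finds a barrier of 39.5 kcal/mol in electronic energy above the reactant at its lowest located minimum at ωB97M-V/def2-TZVP//B3LYP-D3(BJ)/def2-SVP in the gas phase. The blind forecast of 33.0 kcal/mol for the barrier in electronic energy above the reactant at its lowest located minimum at ωB97M-V/def2-TZVP//B3LYP-D3(BJ)/def2-SVP in the gas phase lies 6.5 kcal/mol under the calculated value. On the energy of the step itself, the blind forecast of 4.0 kcal/mol for the reaction energy in electronic energy between the separate, relaxed molecules of the two sides at ωB97M-V/def2-TZVP//B3LYP-D3(BJ)/def2-SVP in the gas phase lies 3.9 kcal/mol under the calculated value.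

That same saddle point can be quoted in other kinds of energy. Zero-point energy is the vibrational energy a molecule keeps even in its lowest vibrational state. Once it is included, going from electronic energy to electronic energy with zero-point energy at B3LYP-D3(BJ)/def2-SVP in the gas phase lowers the barrier, counted from the reactant at its lowest located minimum, by 1.5 kcal/mol. One step on, going from electronic energy to enthalpy at B3LYP-D3(BJ)/def2-SVP in the gas phase lowers the barrier, counted from the reactant at its lowest located minimum, by 1.8 kcal/mol. With the thermal terms complete, the same climb comes out as a barrier of 39.0 kcal/mol in free energy (harmonic, 1 atm) above the reactant at its lowest located minimum at ωB97M-V/def2-TZVP//B3LYP-D3(BJ)/def2-SVP in the gas phase. Treating the soft vibrations differently yields a barrier of 38.6 kcal/mol in free energy (low modes after Grimme, 1 atm) above the reactant at its lowest located minimum at ωB97M-V/def2-TZVP//B3LYP-D3(BJ)/def2-SVP in the gas phase. Changing the standard state leaves a barrier of 39.0 kcal/mol in free energy (harmonic, 1 M) above the reactant at its lowest located minimum at ωB97M-V/def2-TZVP//B3LYP-D3(BJ)/def2-SVP in the gas phase.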